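No bond is drawn as broken in `COC(=O)c1ccc([C:6]#[N+:2][N-:7][C:5](OC)=[O:3])cc1>>COC(=O)c1ccc(-[c:6]2[o:3][c:5](OC)[n:7][n:2]2)cc1`, and one has to be made: C6-O3. As drawn, from left to right, this step is a ring closure of an N-acyl nitrile imine to a 1,3,4-oxadiazole. The ring closes through the carbonyl oxygen of the alkoxycarbonyl group on nitrogen, not through that group's alkoxy oxygen. The reactant carries a positive formal charge on N2 and a negative one on N7, with the aryl group on C6 and the methoxy group on C5; the product carries no formal charges. The product has a five-membered ring, and the aryl ring with its ester group stays as drawn on both sides. The reactant draws C6-N2 as a triple bond, C5-O3 as a double bond and N7-C5 as a single bond, and all three stand in the ring of the product.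

How high is the saddle point between these two structures, and how does that height read in each kind of energy? What energy separates the two ends of the path? For the energies, what follows is electronic energy at ωB97M-V/def2-TZVP on geometries from B3LYP-D3(BJ)/def2-SVP in the gas phase wherever nothing else is named, with each barrier counted from the reactant at its lowest located minimum. The step faces a 9.6 kcal/mol barrier in electronic energy above the reactant at its lowest located minimum at ωB97M-V/def2-TZVP//B3LYP-D3(BJ)/def2-SVP in the gas phase. With zero-point energy the same saddle point stands at a 9.3 kcal/mol barrier in electronic energy with zero-point energy above the reactant at its lowest located minimum at ωB97M-V/def2-TZVP//B3LYP-D3(BJ)/def2-SVP in the gas phase. For the correction itself, going from electronic energy to electronic energy with zero-point energy at B3LYP-D3(BJ)/def2-SVP in the gas phase moves the barrier, counted from the reactant at its lowest located minimum, by 0.3 kcal/mol, which counts as about the same. Enthalpy is the next kind of energy, and for it the calculation gives an 8.6 kcal/mol barrier in enthalpy above the reactant at its lowest located minimum at ωB97M-V/def2-TZVP//B3LYP-D3(BJ)/def2-SVP in the gas phase. The harmonic free energy comes to a 10.6 kcal/mol barrier in free energy (harmonic, 1 atm) above the reactant at its lowest located minimum at ωB97M-V/def2-TZVP//B3LYP-D3(BJ)/def2-SVP in the gas phase. Going from electronic energy to free energy (harmonic, 1 atm) at B3LYP-D3(BJ)/def2-SVP in the gas phase moves the barrier, counted from the reactant at its lowest located minimum, by 1.0 kcal/mol, which counts as about the same. With the low modes treated after Grimme, the free energy stands at a 10.2 kcal/mol barrier in free energy (low modes after Grimme, 1 atm) above the reactant at its lowest located minimum at ωB97M-V/def2-TZVP//B3LYP-D3(BJ)/def2-SVP in the gas phase. Seen as a shift, going from electronic energy to free energy (low modes after Grimme, 1 atm) at B3LYP-D3(BJ)/def2-SVP in the gas phase moves the barrier, counted from the reactant at its lowest located minimum, by 0.6 kcal/mol, which counts as about the same.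

The standard state of a free energy for dissolved species is the reference concentration of each species at which that free energy is quoted, in place of a reference pressure of the gas. On that reference the harmonic free energy stands at a 10.6 kcal/mol barrier in free energy (harmonic, 1 M) above the reactant at its lowest located minimum at ωB97M-V/def2-TZVP//B3LYP-D3(BJ)/def2-SVP in the gas phase. The Grimme treatment of the low modes on the same reference gives a 10.2 kcal/mol barrier in free energy (low modes after Grimme, 1 M) above the reactant at its lowest located minimum at ωB97M-V/def2-TZVP//B3LYP-D3(BJ)/def2-SVP in the gas phase.

The step has a -33.6 kcal/mol reaction energy in electronic energy between the minima at the two ends of the path at ωB97M-V/def2-TZVP//B3LYP-D3(BJ)/def2-SVP in the gas phase. It also has a -24.5 kcal/mol reaction energy in electronic energy between the minima at the two ends of the path at B3LYP-D3(BJ)/def2-SVP in the gas phase.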